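In `[H]/[N:4]=[C:7](/[CH:1]=[N:9]/O)[NH:6]C>>C[NH:6][N:9](O)[CH:1]=[C:7]=[NH:4]` the bond to be made is N6-N9 and the bond to be broken is N6-C7. The steps classed with this one are steps that start from one molecule, taken from a public data set and computed anew; they share one pattern of bonds with it: a nitrogen-nitrogen bond forms, a carbon-nitrogen bond breaks, a carbon-carbon single bond becomes a double bond and a carbon-nitrogen double bond becomes a single bond. For the class it counts which bonds change and which of them share an atom, nothing else in the molecule; no member has more than 9 non-hydrogen atoms. The reactant `[H]/[N:4]=[C:7](/[CH:1]=[N:9]/O)[NH:6]C` is an open chain. C7 carries three neighbours: N4, doubly bonded to it and bearing one hydrogen; N6, bearing one hydrogen and a methyl group; and C1. C1 bears one hydrogen and is doubly bonded to N9, and N9 carries a hydroxyl group, which gives this end of the chain the form of an oxime. Both structures are drawn as neutral molecules, and the step takes one molecule to one isomer. The change of partner carries N6, with its methyl group and its hydrogen, from C7 to N9, two bonds along the chain. C1-N9 drops to a single bond, and C7-C1 rises to a double bond. In the product `C[NH:6][N:9](O)[CH:1]=[C:7]=[NH:4]`, N9 now bears N6, the hydroxyl group and C1, and C7 stands between two double bonds, to C1 and to N4, as the central carbon of a ketenimine unit. At the saddle point four of the five labelled atoms form a ring, and the other labelled atom lies outside it. Electronic energies in the gas phase, barriers from the minimum at the reactant end of the path; both levels on geometries from B3LYP-D3(BJ)/def2-SVP. 87.3 kcal/mol at B3LYP/def2-SVP, 86.5 kcal/mol at B3LYP-D3(BJ)/def2-SVP: this step's barrier moves by -0.8 kcal/mol between the two. Of its class 67 steps are computed alike: for them that move has a median of -0.4 kcal/mol, and eight of ten lie between -1.0 kcal/mol and 0.0 kcal/mol: this step lies inside that span. In the median the class hardly moves, by -0.4 kcal/mol: what matters is the allowance; the barrier at B3LYP-D3(BJ)/def2-SVP of a next step computed alike is estimated by its barrier at B3LYP/def2-SVP with the class's median added, give or take 0.6 kcal/mol: it held in eight of ten or more of these steps. This step's own two misses: 0.8 kcal/mol with nothing added, 0.4 kcal/mol with the median added (86.9 kcal/mol against 86.5 kcal/mol); the second is within the allowance. This step is itself among the 67 steps counted.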